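`C[N+:6](C)([CH2:2][C:8](F)=[CH2:9])[O-:7]`

Start with what you can read off the drawing. The nitrogen N6 carries two methyl groups and a formal positive charge, and the oxygen O7 bonded to it carries the formal negative charge. Also on N6 sits the methylene carbon C2. Its neighbour C8 bears the fluorine and a double bond to the terminal methylene carbon C9. Now look at the whole step: `C[N+:6](C)([CH2:2][C:8](F)=[CH2:9])[O-:7]>>C[N:6](C)[O:7][CH2:9][C:8](F)=[CH2:2]`.

As drawn, from left to right, this step is a [2,3]-Meisenheimer rearrangement of an allylic amine oxide.

What changes? C9-O7 forms and C2-N6 breaks. C8-C2 rises to a double bond and C9-C8 drops to a single bond. The fluorine stays on C8.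

The calculation located the saddle point and the minima on both sides at B3LYP-D3(BJ)/def2-SVP, and each other level you meet here is a single point on those geometries. So you have two questions. How high is the barrier? How far does that number differ from level to level?

One convention comes before any energy: unless something else is named, barriers are counted from the reactant at its lowest located minimum and given in electronic energy, in the gas phase, at B3LYP-D3(BJ)/def2-SVP.

Take the shifts before the barriers, one level at a time. Begin with M06-2X/def2-TZVP: with B3LYP-D3(BJ)/def2-SVP as the reference, M06-2X/def2-TZVP//B3LYP-D3(BJ)/def2-SVP gives a barrier, counted from the reactant at its lowest located minimum, that is 13.9 kcal/mol higher, in electronic energy in the gas phase. Turn next to PBE0-D3(BJ)/def2-TZVP: with B3LYP-D3(BJ)/def2-SVP as the reference, PBE0-D3(BJ)/def2-TZVP//B3LYP-D3(BJ)/def2-SVP gives a barrier, counted from the reactant at its lowest located minimum, that is 6.9 kcal/mol higher, in electronic energy in the gas phase. Then comes ωB97M-V/def2-TZVP: with B3LYP-D3(BJ)/def2-SVP as the reference, ωB97M-V/def2-TZVP//B3LYP-D3(BJ)/def2-SVP gives a barrier, counted from the reactant at its lowest located minimum, that is 12.1 kcal/mol higher, in electronic energy in the gas phase.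

The last two levels differ in basis set alone. Take ωB97X-D/6-311+G(d,p) now: with B3LYP-D3(BJ)/def2-SVP as the reference, ωB97X-D/6-311+G(d,p)//B3LYP-D3(BJ)/def2-SVP gives a barrier, counted from the reactant at its lowest located minimum, that is 10.7 kcal/mol higher, in electronic energy in the gas phase. And its partner, ωB97X-D/def2-TZVP? There, with B3LYP-D3(BJ)/def2-SVP as the reference, ωB97X-D/def2-TZVP//B3LYP-D3(BJ)/def2-SVP gives a barrier, counted from the reactant at its lowest located minimum, that is 10.6 kcal/mol higher, in electronic energy in the gas phase.

Now the barriers themselves, in the same order of levels, with the geometry's own level at the head of the list. On the geometries optimised at B3LYP-D3(BJ)/def2-SVP, the saddle point's and those of the minima on both sides, the barrier in electronic energy above the reactant at its lowest located minimum in the gas phase comes to 11.8 kcal/mol at B3LYP-D3(BJ)/def2-SVP, 25.7 kcal/mol at M06-2X/def2-TZVP, 18.7 kcal/mol at PBE0-D3(BJ)/def2-TZVP, 23.9 kcal/mol at ωB97M-V/def2-TZVP, 22.5 kcal/mol at ωB97X-D/6-311+G(d,p) and 22.4 kcal/mol at ωB97X-D/def2-TZVP.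

What about the end of the path, where the oxygen sits on C9? The calculation assigns the step a -17.0 kcal/mol reaction energy at B3LYP-D3(BJ)/def2-SVP in the gas phase, in electronic energy, between the reactant and the product, each at its lowest located minimum, and a -12.4 kcal/mol reaction energy at M06-2X/def2-TZVP//B3LYP-D3(BJ)/def2-SVP in the gas phase, in electronic energy, between the reactant and the product, each at its lowest located minimum. In the next pair of levels you read a -12.1 kcal/mol reaction energy at PBE0-D3(BJ)/def2-TZVP//B3LYP-D3(BJ)/def2-SVP in the gas phase, in electronic energy, between the reactant and the product, each at its lowest located minimum, and a -13.2 kcal/mol reaction energy at ωB97M-V/def2-TZVP//B3LYP-D3(BJ)/def2-SVP in the gas phase, in electronic energy, between the reactant and the product, each at its lowest located minimum. Closing the list stand a -11.6 kcal/mol reaction energy at ωB97X-D/6-311+G(d,p)//B3LYP-D3(BJ)/def2-SVP in the gas phase, in electronic energy, between the reactant and the product, each at its lowest located minimum, and a -12.8 kcal/mol reaction energy at ωB97X-D/def2-TZVP//B3LYP-D3(BJ)/def2-SVP in the gas phase, in electronic energy, between the reactant and the product, each at its lowest located minimum.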